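`C=[C:1]([C:5](C)=O)[CH:7](C)C`

Two bonds have to break and one has to form. C5-C1, which holds the acetyl group on the alkene carbon, breaks. C7-H7, at the isopropyl carbon, breaks. C5-H7 forms, and the hydrogen ends up on the carbonyl carbon. C7-C1, drawn single in the reactant, rises to a double bond in the product.

What do these changes turn the molecule into? The reactant `C=[C:1]([C:5](C)=O)[CH:7](C)C` splits in two. C1 keeps its methylene group and takes up a second double bond to C7, which gives `C=[C:1]=[C:7](C)C`. The acetyl carbon C5 leaves with H7 as `C[CH:5]=O`.

What shape must the saddle point have? H7 starts on C7 and ends on C5, and both carbons are attached to C1. At the saddle point the reacting atoms C1, C5, H7 and C7 form a ring of four atoms.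

How high is the climb through that ring, and where do the products lie? For every energy below, the level is B3LYP-D3(BJ)/def2-SVP in the gas phase and the energies are given in electronic energy, unless something else is named; a barrier is counted from the minimum at the reactant end of the path. The optimised structures yield a barrier of 81.6 kcal/mol in electronic energy above the minimum at the reactant end of the path at B3LYP-D3(BJ)/def2-SVP in the gas phase. For the fragmentation as a whole the result is a reaction energy of 37.5 kcal/mol in electronic energy between the minima at the two ends of the path at B3LYP-D3(BJ)/def2-SVP in the gas phase.

What does the number become when the dispersion correction is left out of the energy and the structures are kept? The single points yield a barrier of 81.9 kcal/mol in electronic energy above the minimum at the reactant end of the path at B3LYP/def2-SVP//B3LYP-D3(BJ)/def2-SVP in the gas phase. Set against B3LYP-D3(BJ)/def2-SVP, B3LYP/def2-SVP//B3LYP-D3(BJ)/def2-SVP moves the barrier, counted from the minimum at the reactant end of the path, by 0.3 kcal/mol, which counts as about the same, both in electronic energy in the gas phase. The matching value for the products is a reaction energy of 35.6 kcal/mol in electronic energy between the minima at the two ends of the path at B3LYP/def2-SVP//B3LYP-D3(BJ)/def2-SVP in the gas phase.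

What comes out at the next level? Here the same structures carry a barrier of 87.8 kcal/mol in electronic energy above the minimum at the reactant end of the path at M06-2X/def2-TZVP//B3LYP-D3(BJ)/def2-SVP in the gas phase. Set against B3LYP-D3(BJ)/def2-SVP, M06-2X/def2-TZVP//B3LYP-D3(BJ)/def2-SVP raises the barrier, counted from the minimum at the reactant end of the path, by 6.2 kcal/mol, both in electronic energy in the gas phase. The two fragments come with a reaction energy of 36.4 kcal/mol in electronic energy between the minima at the two ends of the path at M06-2X/def2-TZVP//B3LYP-D3(BJ)/def2-SVP in the gas phase.

And at the one that remains? The calculation finds a barrier of 86.2 kcal/mol in electronic energy above the minimum at the reactant end of the path at ωB97M-V/def2-TZVP//B3LYP-D3(BJ)/def2-SVP in the gas phase, and for the products a reaction energy of 37.3 kcal/mol in electronic energy between the minima at the two ends of the path at ωB97M-V/def2-TZVP//B3LYP-D3(BJ)/def2-SVP in the gas phase. Set against B3LYP-D3(BJ)/def2-SVP, ωB97M-V/def2-TZVP//B3LYP-D3(BJ)/def2-SVP raises the barrier, counted from the minimum at the reactant end of the path, by 4.6 kcal/mol, both in electronic energy in the gas phase.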